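What actually changes in this step, and how should I read its barrier? Look at what sits on the reacting atoms in `C/[CH:5]=[N:1]\N[CH2:3][CH:4]=O>>C[C@H:5]([N:1]1N[CH2:3]1)[CH:4]=O`: a methyl group and one hydrogen on C5, an aldehyde group whose carbon is C4, and a methylene carbon, C3, between C4 and a nitrogen. What changes in this step is this: a carbon-carbon bond forms, a carbon-nitrogen bond forms, a carbon-carbon bond breaks and a carbon-nitrogen double bond becomes a single bond; the class of this step holds steps that start from one molecule, taken from a public data set and computed anew, that share one pattern of such changes with it. The class takes in which changing bonds share an atom and leaves out all else in a structure; in size the members go up to 10 non-hydrogen atoms. Now take the rest of the reactant. C5 is doubly bonded to N1, and N1 holds no hydrogen. The single bond from N1 runs to a further nitrogen, which has no label, carries one hydrogen and is the nitrogen on C3. The reactant is one open chain, with no ring anywhere as drawn. Next, put labels on the four changes. C3-C4 breaks, C4-C5 forms and C3-N1 forms, while C5-N1 drops to a single bond. At the saddle point, the reacting atoms C3, C4, C5 and N1 make up a ring of four atoms. What is new in the product is a ring of three atoms: N1, C3 and the unlabelled nitrogen. C5 now bears four different groups, namely the methyl group, one hydrogen, the aldehyde group and N1, and the drawing gives it a defined configuration. Both barriers count from the minimum at the reactant end of the path, at B3LYP-D3(BJ)/def2-SVP in the gas phase, with geometries and harmonic frequencies of that level; in this class one molecule passes through the saddle point. To the electronic barrier is added the change in zero-point energy, the energy that a molecule's vibrations keep even at absolute zero. The electronic barrier of this step, 99.0 kcal/mol, becomes 97.5 kcal/mol with zero-point energy: the correction amounts to -1.5 kcal/mol. 99 steps counted for the class: a median correction of -2.4 kcal/mol, four in five between -3.3 kcal/mol and -1.5 kcal/mol; this step's correction lies at the upper end of that range. With only the electronic barrier of a further step in hand: take off 2.4 kcal/mol, keep 0.9 kcal/mol as margin; at least four of five counted steps lay inside. Here: 96.6 kcal/mol with the median correction, 97.5 kcal/mol by the calculation: 0.9 kcal/mol apart, inside the margin.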